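The bonds to be made and broken are read off the reaction as drawn: `COC(=O)[C:3]#[N+:5][N-:7]C.CO[C:8]#[CH:1]>>COC(=O)[c:3]1[n:5][n:7](C)[cH:1][c:8]1OC`. The step drawn here, read from left to right, is a 1,3-dipolar cycloaddition of a nitrile imine to an alkyne.

Two bonds have to be made, C3-C8 and N7-C1, and each joins an atom of one molecule to an atom of the other. No bond has to be broken outright, and no atom leaves: every atom of both molecules is present in the product. What gives way is bond multiplicity. C3-N5 and C8-C1 are both drawn as triple bonds in the reactants, and each of them appears as a ring bond in the product.

The first molecule, `COC(=O)[C:3]#[N+:5][N-:7]C`, is an open chain with C3 and N7 at the ends of the reacting unit and N5 between them. C3 carries a methyl ester group, attached through the carbonyl carbon, and is triply bonded to N5. N5 bears a formal positive charge and has no substituent of its own. N7 bears a formal negative charge and carries a methyl group.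

The second molecule, `CO[C:8]#[CH:1]`, is methoxyacetylene. Its two alkyne carbons differ in what they carry: C8 bears the methoxy oxygen, and C1 bears a hydrogen atom. Neither molecule contains a ring.

The drawn reaction pairs the ester-bearing C3 with the methoxy-bearing C8, and the methyl-bearing N7 with the hydrogen-bearing C1. The product, `COC(=O)[c:3]1[n:5][n:7](C)[cH:1][c:8]1OC`, is a pyrazole: a new five-membered ring of C3, N5, N7, C1 and C8, with no formal charges left on N5 and N7, and with each substituent still on its original atom.

Both barriers count from the separated molecules, at B3LYP-D3(BJ)/def2-SVP, with geometries and harmonic frequencies of that level, as ideal gases at 298.15 K and 1 atm each; in this class two molecules meet at the saddle point. A Gibbs free energy of activation adds to the electronic barrier the changes in zero-point energy, thermal enthalpy and, times minus the temperature, entropy. A correction of +12.4 kcal/mol leads from 5.9 kcal/mol in electronic energy to 18.3 kcal/mol in free energy. The entropy term alone comes to +12.3 kcal/mol: at the saddle point two molecules move as one unit, and free motion has turned into vibration. 108 reactions of the class are counted: their median correction is +12.3 kcal/mol, and four of five run from +11.3 kcal/mol to +13.9 kcal/mol; here it lies inside that range. Adding 12.3 kcal/mol to the electronic barrier of each of these reactions gave the one in free energy to within 1.6 kcal/mol in at least four cases in five: the margin to keep. For this reaction the sum is 18.2 kcal/mol, the computed barrier 18.3 kcal/mol: a gap of 0.1 kcal/mol, inside the margin.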